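`C[C:6]#[N+:1][N-:8][C:3](c1ccccc1Cl)=[O:2]`

The bonds to be made and broken all lie among five labelled atoms, C6, N1, N8, C3 and O2, in `C[C:6]#[N+:1][N-:8][C:3](c1ccccc1Cl)=[O:2]>>C[c:6]1[n:1][n:8][c:3](-c2ccccc2Cl)[o:2]1`. The step drawn here, read from left to right, is a ring closure of an N-acyl nitrile imine to a 1,3,4-oxadiazole. The reactant is an open chain of these five atoms, in the sequence C6, N1, N8, C3, O2. C6 carries a methyl group and is joined to N1 by a triple bond. N1 bears a formal positive charge and N8 a formal negative charge, and the two nitrogens are joined by a single bond. N8 is singly bonded to C3, the carbon of a carbonyl group whose oxygen is O2. C3 also carries a phenyl ring with a chlorine atom on the ring carbon next to the point of attachment. The methyl group and this chlorophenyl group stand outside the chain of reacting atoms. The two ends of the chain, C6 and O2, have no bond to each other in the reactant, and O2 has C3 as its sole neighbour. One bond forms: the new bond C6-O2 joins the two ends of the chain. No bond is drawn as breaking, and the remaining changes are changes of bond order. C6-N1 drops from a triple to a double bond. N8-C3 rises to a double bond. C3-O2 drops to a single bond. The product holds a new five-membered ring with one oxygen and two adjacent nitrogens, and it carries no formal charges. Its ring carbons keep the methyl group and the chlorophenyl group. Both barriers count from the reactant at its lowest located minimum, at B3LYP-D3(BJ)/def2-SVP in the gas phase, with geometries and harmonic frequencies of that level; in this class one molecule passes through the saddle point. Zero-point energy is what a molecule's vibrations keep at absolute zero; a barrier takes in its change from starting point to saddle point. 6.3 kcal/mol in electronic energy, 5.9 kcal/mol with zero-point energy: a correction of -0.4 kcal/mol. Over 97 counted reactions of the class: a median of -0.4 kcal/mol, -0.5 kcal/mol to -0.3 kcal/mol for four in five. Among these reactions a correction of -0.4 kcal/mol brought the electronic barrier to the one with zero-point energy, within a margin of 0.1 kcal/mol, in at least four cases in five. 6.3 kcal/mol less 0.4 kcal/mol leaves 5.9 kcal/mol; computed: 5.9 kcal/mol; the gap, 0.0 kcal/mol, lies inside the margin.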